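The bonds of this step change in a ring of six reacting atoms at the saddle point, and the step as drawn is `O[C:1](C[C:9]1([OH:2])CC[CH2:3]1)=[O:8]>>O[C:1]1([OH:8])C[C:9](=[O:2])CC[CH2:3]1`. A carbon-carbon bond forms, a hydrogen-oxygen bond forms, a carbon-carbon bond breaks, a hydrogen-oxygen bond breaks, a carbon-oxygen single bond becomes a double bond and a carbon-oxygen double bond becomes a single bond: this pattern the step shares with the other members of its class, steps that start from one molecule, all from two public data sets, all recomputed at one level. Membership goes by the changing bonds and by which of them share an atom, not by what else the molecule bears; the largest member has 10 non-hydrogen atoms.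

What is the starting molecule? It is a cyclobutanol that carries a carboxylic acid on a side arm, `[O:8]=[C:1](O)C[C:9]1([OH:2])CC[CH2:3]1`. Its four-membered ring holds C9, C3 and two other methylene carbons. C3 is itself a methylene carbon, bonded to C9. Besides its two ring bonds, C9 bears the hydroxyl group made up of O2 and H2, and a methylene arm that leads to C1. C1 is the acid carbon, with a double bond to O8 and a hydroxyl group of its own.

Which atoms make up the ring of the reacting atoms? Taken in turn around the ring at the saddle point, they are C1, O8, H2, O2, C9 and C3.

What happens at the carbon skeleton? C3-C9 breaks and the four-membered ring opens, while C1-C3 forms.

What happens at the oxygens? O2-H2 breaks and O8-H2 forms. C9-O2 rises to a double bond, and C1-O8 drops to a single bond.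

What is new in the product, `[O:2]=[C:9]1CC[CH2:3][C:1](O)([OH:8])C1`? It has a six-membered carbon ring, closed by C1-C3. C1 now bears two hydroxyl groups, and C9 is a ketone carbon.

One level throughout, B3LYP-D3(BJ)/def2-SVP, geometries and harmonic frequencies included; 298.15 K, an ideal gas at 1 atm; in this class one molecule passes through the saddle point; each barrier is taken from the minimum at the reactant end of the path. From electronic to Gibbs free energy a barrier adds three changes: zero-point energy, thermal enthalpy, and entropy times minus the temperature. The electronic barrier of this step, 57.5 kcal/mol, becomes 55.3 kcal/mol in free energy: the correction amounts to -2.2 kcal/mol. 162 of this class's steps give a median correction of -2.6 kcal/mol; their middle four fifths span -4.0 kcal/mol to -1.5 kcal/mol; the step told here lies inside that range. An estimate for a further step of the class: its electronic barrier with 2.6 kcal/mol taken off, give or take 1.4 kcal/mol; at least four counted steps in five bear that out. Here: 54.9 kcal/mol with the median correction, 55.3 kcal/mol by the calculation: 0.4 kcal/mol apart, inside the margin.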